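`C/[CH:7]=[CH:2]/[CH:4]=[CH2:1].O=C(C(F)(F)F)[CH:8]=[CH2:3]`

Two carbon-carbon bonds have to be made in this step: C1-C8 forms and C7-C3 forms, and nothing is broken outright. The partners are the diene `C=C/C=C/C`, drawn with labels as `C/[CH:7]=[CH:2]/[CH:4]=[CH2:1]`, and the enone `C=CC(=O)C(F)(F)F`, drawn as `O=C(C(F)(F)F)[CH:8]=[CH2:3]`. C1 is the methylene end of the diene and C7 is the end that bears the methyl group. C8 is the alkene carbon that carries the trifluoroacetyl group, and C3 is its methylene neighbour. Within the diene, C1-C4 drops to a single bond and C2-C7 drops to a single bond, while C4-C2 rises to a double bond. In the enone, C8-C3 drops to a single bond. The product `C[C@@H:7]1[CH:2]=[CH:4][CH2:1][C@@H:8](C(=O)C(F)(F)F)[CH2:3]1` is a cyclohexene that has the methyl group on C7 and the trifluoroacetyl group on C8.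

At the saddle point the reacting atoms form a ring of six atoms, with the diene s-cis and the approach exo. This saddle point and the minima on both sides of it were optimised at B3LYP-D3(BJ)/def2-SVP in the gas phase; each of the other levels discussed below enters as a single-point energy on those structures.

Two questions are open for this case. How high is the barrier at each level? And by how much does the value at each of the other levels differ from the value at the level of the geometries? As to conventions, barriers are counted from the separated molecules; unless something else is named they are given in electronic energy, in the gas phase, at B3LYP-D3(BJ)/def2-SVP.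

On the height of the barrier, keeping the structures of the saddle point and of the minima on both sides as B3LYP-D3(BJ)/def2-SVP gave them, the barrier in electronic energy above the separated molecules in the gas phase is 7.1 kcal/mol at B3LYP-D3(BJ)/def2-SVP, 6.6 kcal/mol at B3LYP-D3(BJ)/6-31G(d), 13.1 kcal/mol at M06-2X/def2-TZVP and 14.9 kcal/mol at ωB97X-D/def2-TZVP.

The reaction energy is a separate matter, and for it the level of the geometries yields a -44.3 kcal/mol reaction energy in electronic energy between the separate, relaxed molecules of the two sides at B3LYP-D3(BJ)/def2-SVP in the gas phase. The other basis set with the same functional leads to a -43.9 kcal/mol reaction energy in electronic energy between the separate, relaxed molecules of the two sides at B3LYP-D3(BJ)/6-31G(d)//B3LYP-D3(BJ)/def2-SVP in the gas phase. Next comes a -43.5 kcal/mol reaction energy in electronic energy between the separate, relaxed molecules of the two sides at M06-2X/def2-TZVP//B3LYP-D3(BJ)/def2-SVP in the gas phase, and then a -44.3 kcal/mol reaction energy in electronic energy between the separate, relaxed molecules of the two sides at ωB97X-D/def2-TZVP//B3LYP-D3(BJ)/def2-SVP in the gas phase.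

The shifts of the barrier remain, taken in the same order of levels. In electronic energy in the gas phase, the change from B3LYP-D3(BJ)/def2-SVP to B3LYP-D3(BJ)/6-31G(d)//B3LYP-D3(BJ)/def2-SVP moves the barrier, counted from the separated molecules, by 0.6 kcal/mol, which counts as about the same. In electronic energy in the gas phase, the change from B3LYP-D3(BJ)/def2-SVP to M06-2X/def2-TZVP//B3LYP-D3(BJ)/def2-SVP raises the barrier, counted from the separated molecules, by 5.9 kcal/mol. In electronic energy in the gas phase, the change from B3LYP-D3(BJ)/def2-SVP to ωB97X-D/def2-TZVP//B3LYP-D3(BJ)/def2-SVP raises the barrier, counted from the separated molecules, by 7.7 kcal/mol.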